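`C[Si](C)(C)O[CH2:2][C:8][Cl:6]`

In the reaction as drawn, a trimethylsilyloxy group sits on C2 and a chlorine atom, Cl6, sits on the neighbouring carbon C8: `C[Si](C)(C)O[CH2:2][C:8][Cl:6]>>C[Si](C)(C)O/[CH:2]=[CH:8]\[Cl:6]`. The step drawn here, read from left to right, is a 1,2-shift of hydrogen in a singlet carbene. The reactant, `C[Si](C)(C)O[CH2:2][C:8][Cl:6]`, is a neutral chlorocarbene with a silyl ether at its other end. Silicon carries three methyl groups and the oxygen atom, and that oxygen links silicon to C2. C2 has four neighbours: the oxygen, C8, H2 and a second hydrogen that bears no label. C8 has two neighbours, C2 and Cl6, and bears no hydrogen; it is the carbene centre of the reactant. The change runs between these two carbons. The H2-C2 bond breaks, and the H2-C8 bond forms in the same step, so H2 comes to rest on the carbon that held no hydrogen. The three methyl groups, the silicon-oxygen bond and the bond from the oxygen to C2 are drawn alike on both sides. Cl6 stays on C8, with a single line between them on both sides. Reactant and product are isomers: no atom enters or leaves, and neither structure carries a formal charge. The product, `C[Si](C)(C)O/[CH:2]=[CH:8]\[Cl:6]`, is an alkene: C2-C8 rises to a double bond, C2 now bears the oxygen and one hydrogen, C8 bears Cl6 and the former H2, and the double bond is drawn with the oxygen and Cl6 cis to each other. B3LYP-D3(BJ)/def2-SVP for energies, geometries and harmonic frequencies alike, an ideal gas at 298.15 K and 1 atm; in this class one molecule passes through the saddle point, and barriers count from the reactant at its lowest located minimum. From electronic to Gibbs free energy a barrier adds three changes: zero-point energy, thermal enthalpy, and entropy times minus the temperature. In electronic energy 4.1 kcal/mol, in free energy 3.2 kcal/mol: this reaction's correction comes to -0.9 kcal/mol. 117 reactions of the class are counted: their median correction is -1.6 kcal/mol, and four of five run from -2.6 kcal/mol to -0.8 kcal/mol; here it lies inside that range. Among these reactions a correction of -1.6 kcal/mol brought the electronic barrier to the one in free energy, within a margin of 1.0 kcal/mol, in at least four cases in five. 4.1 kcal/mol less 1.6 kcal/mol leaves 2.5 kcal/mol; computed: 3.2 kcal/mol; the gap, 0.7 kcal/mol, lies inside the margin.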